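`CCC[C:5]#[N+:8][S-:4].NC(=O)[CH:6]=[CH2:9]`

A propyl group on C5 and a primary amide group on C6 are the two things I look at in `CCC[C:5]#[N+:8][S-:4].NC(=O)[CH:6]=[CH2:9]>>CCC[C:5]1=[N:8][S:4][CH2:9][C@@H:6]1C(N)=O`. Take the left-hand partner, `CCC[C:5]#[N+:8][S-:4]`. C5 carries the propyl chain and is triple-bonded to N8, N8 carries a formal plus charge, and S4 is bonded to N8 alone and carries a formal minus charge. The connectivity of this partner runs C5, N8, S4, with the propyl chain as its one substituent. The other partner, `NC(=O)[CH:6]=[CH2:9]`, is an alkene with an amide on it. C6 bears the amide carbon and one hydrogen, and C9 is the bare methylene end of the carbon-carbon double bond.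

Now read the product, `CCC[C:5]1=[N:8][S:4][CH2:9][C@@H:6]1C(N)=O`. It has a five-membered ring, with sulfur and nitrogen next to each other. Walking round it from the sulfur gives S4, N8, C5, C6, C9 and back to S4. C5-C6 is a new bond and S4-C9 is a new bond, so both ends of the C5, N8, S4 unit are now tied to the two alkene carbons. The sulfur has gone to the methylene end, C9. The propyl-bearing C5 has gone to the amide-bearing C6, which puts the propyl and amide groups on neighbouring ring carbons. In the same step C5-N8 drops to a double bond and C6-C9 drops to a single bond. The formal charges on N8 and S4 are gone in the product as drawn. C6 now has four different groups on it, namely hydrogen, the amide carbon, C5 and C9, and it is drawn as a stereocentre. How high is the barrier to making this ring?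

No structure was relaxed in a solvent: each number there rests on single points at the gas-phase geometries and is set against the gas phase; energies are electronic, at B3LYP-D3(BJ)/def2-SVP, the barrier counted from the complex of the two partners; 0.5 kcal/mol or less counts as about the same. The calculation gives this ring closure a barrier of 11.3 kcal/mol in the gas phase. None of the four media moves the barrier by more than 0.5 kcal/mol: acetonitrile down 0.1 in the conductor-like model and up 0.1 in SMD, toluene down 0.1 and up 0.2: all four count as about the same as in the gas phase. By charge is meant the IAO charge. The labelled atoms are S4, N8 and C5 of the propyl-bearing partner and C6 and C9 of the alkene, and at them C5-C6 and S4-C9 form while C5-N8 drops to a double bond and C6-C9 drops to a single bond. The labelled atoms bear about as much charge, whatever its sign, at the transition state as at the reactant end of the path: within 0.10 e. Of every 100 of the 8,461 steps computed alike whose labelled atoms bear about as much charge, signs aside, at the transition state, within 0.10 e, acetonitrile in the conductor-like model lowers the barrier in 54, leaves it about the same in 33 and raises it in 13: this step is one of the 33 with about the same barrier; in SMD acetonitrile leaves this step's barrier about the same.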